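What sits on the reacting atoms in `c1ccc([N-:7][N+:5]#[CH:4])cc1.CO[C:1](C)=[CH2:3]>>CO[C@@:1]1(C)[CH:4]=[N:5][N:7](c2ccccc2)[CH2:3]1`? A phenyl group stands on N7 and a single hydrogen on C4. C1 carries a methoxy group and a methyl group, and C3 is a methylene end. N5 lies between C4 and N7, with the positive formal charge on N5 and the negative one on N7. Two bonds form, C4-C1 and N7-C3, while C1-C3 drops to a single bond and C4-N5 drops from a triple to a double bond. The product holds a five-membered ring. The step drawn here, read from left to right, is a 1,3-dipolar cycloaddition of a nitrile imine to an alkene.

How high should the barrier be? From the structures one would expect a reactive dipole to meet an electron-rich alkene. The forecaster reasoned that pairing C4 with the oxygen-bearing C1 was the less favoured orientation. It expected the new quaternary centre at C1 to add to the cost.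

And where should the step end? The forecaster reasoned that pi bonds would give way to new sigma bonds and that the formal charges of the dipole would be quenched. It expected the product to lie below the separated reactants.

So what is the barrier? Unless something else is named, an energy here is an electronic energy at ωB97M-V/def2-TZVP on geometries from B3LYP-D3(BJ)/def2-SVP in the gas phase and a barrier is counted from the separated molecules. The calculation finds a barrier of 13.5 kcal/mol above the separated molecules, in electronic energy at ωB97M-V/def2-TZVP//B3LYP-D3(BJ)/def2-SVP in the gas phase. The blind forecast of 14.0 kcal/mol for the barrier in electronic energy above the separated molecules at ωB97M-V/def2-TZVP//B3LYP-D3(BJ)/def2-SVP in the gas phase came out 0.5 kcal/mol too high, which counts as a hit.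

What becomes of that barrier in other kinds of energy? Adding the vibrational zero point brings a barrier of 14.2 kcal/mol above the separated molecules, in electronic energy with zero-point energy at ωB97M-V/def2-TZVP//B3LYP-D3(BJ)/def2-SVP in the gas phase. The enthalpy comes out as a barrier of 13.8 kcal/mol above the separated molecules, in enthalpy at ωB97M-V/def2-TZVP//B3LYP-D3(BJ)/def2-SVP in the gas phase. The free energy opens with a barrier of 26.3 kcal/mol above the separated molecules, in free energy (harmonic, 1 atm) at ωB97M-V/def2-TZVP//B3LYP-D3(BJ)/def2-SVP in the gas phase. The treatment of the low modes then leads to a barrier of 27.5 kcal/mol above the separated molecules, in free energy (low modes after Grimme, 1 atm) at ωB97M-V/def2-TZVP//B3LYP-D3(BJ)/def2-SVP in the gas phase.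

Does the reference state matter as well? The standard state of a free energy for dissolved molecules is the fixed reference concentration at which each species is counted, whereas the reference of a gas is a fixed pressure. Counted at that concentration, the harmonic free energy comes to a barrier of 24.4 kcal/mol above the separated molecules, in free energy (harmonic, 1 M) at ωB97M-V/def2-TZVP//B3LYP-D3(BJ)/def2-SVP in the gas phase. The low-mode treatment on the same footing gives a barrier of 25.6 kcal/mol above the separated molecules, in free energy (low modes after Grimme, 1 M) at ωB97M-V/def2-TZVP//B3LYP-D3(BJ)/def2-SVP in the gas phase.

How far does the method move the number? Level after level on the same structures (the saddle point and the minima on both sides, from B3LYP-D3(BJ)/def2-SVP), the barrier in electronic energy above the separated molecules in the gas phase reads 9.4 kcal/mol at B3LYP-D3(BJ)/def2-SVP, 15.0 kcal/mol at B3LYP/6-31G(d), 15.2 kcal/mol at M06-2X/def2-TZVP, 12.7 kcal/mol at ωB97X-D/def2-SVP and 13.5 kcal/mol at ωB97M-V/def2-TZVP. Set against the level of the geometries, in electronic energy in the gas phase, the change from B3LYP-D3(BJ)/def2-SVP to B3LYP/6-31G(d)//B3LYP-D3(BJ)/def2-SVP raises the barrier, counted from the separated molecules, by 5.6 kcal/mol. Likewise, in electronic energy in the gas phase, the change from B3LYP-D3(BJ)/def2-SVP to M06-2X/def2-TZVP//B3LYP-D3(BJ)/def2-SVP raises the barrier, counted from the separated molecules, by 5.8 kcal/mol. In the third comparison, in electronic energy in the gas phase, the change from B3LYP-D3(BJ)/def2-SVP to ωB97X-D/def2-SVP//B3LYP-D3(BJ)/def2-SVP raises the barrier, counted from the separated molecules, by 3.3 kcal/mol.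

What do the continuum models do? At B3LYP-D3(BJ)/def2-SVP, in electronic energy, a conductor-like polarizable continuum model of acetonitrile in place of the gas phase raises the barrier, counted from the separated molecules, by 2.0 kcal/mol. With the second model, at B3LYP-D3(BJ)/def2-SVP, in electronic energy, the SMD (solvation model based on density) continuum model of acetonitrile in place of the gas phase raises the barrier, counted from the separated molecules, by 1.1 kcal/mol. Next, at B3LYP-D3(BJ)/def2-SVP, in electronic energy, a conductor-like polarizable continuum model of toluene in place of the gas phase raises the barrier, counted from the separated molecules, by 1.1 kcal/mol. Finally, at B3LYP-D3(BJ)/def2-SVP, in electronic energy, the SMD (solvation model based on density) continuum model of toluene in place of the gas phase moves the barrier, counted from the separated molecules, by 0.3 kcal/mol: the two values count as about the same.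

Where does the step lead? The path closes with a -57.7 kcal/mol reaction energy between the minima at the two ends of the path, in electronic energy at ωB97M-V/def2-TZVP//B3LYP-D3(BJ)/def2-SVP in the gas phase. The geometry's own method gives a -51.4 kcal/mol reaction energy between the minima at the two ends of the path, in electronic energy at B3LYP-D3(BJ)/def2-SVP in the gas phase. The two sides, taken apart, show a -62.7 kcal/mol reaction energy between the separate, relaxed molecules of the two sides, in electronic energy at ωB97M-V/def2-TZVP//B3LYP-D3(BJ)/def2-SVP in the gas phase. The blind forecast of -52.0 kcal/mol for the reaction energy in electronic energy between the separate, relaxed molecules of the two sides at ωB97M-V/def2-TZVP//B3LYP-D3(BJ)/def2-SVP in the gas phase came out 10.7 kcal/mol too high.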